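What happens to this ring when it gives up carbon dioxide, and how high is the barrier?

Let us begin with the groups, reading them off the drawing. The reaction is `O=[c:6]1[o:5][c:3](-c2ccc(-c3cccc(C(F)(F)F)c3)o2)[n:4][s:9]1>>O=[C:6]=[O:5].FC(F)(F)c1cccc(-c2ccc([C:3]#[N+:4][S-:9])o2)c1`. On the left stands a five-membered ring made of C3, N4, O5, C6 and S9. C6 carries a carbonyl oxygen outside the ring, and its two ring neighbours are O5 and S9. C3 is bonded to O5 and N4 and carries the one substituent on the ring: a furan ring, joined through a carbon next to the furan oxygen. The other carbon next to that oxygen bears a phenyl ring, and this phenyl ring has a trifluoromethyl group in the meta position. N4 and S9 carry no substituent; they are bonded to each other, and S9 closes the ring to C6. The reactant has no formal charges as drawn.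

Now read across the arrow. Carbon dioxide on the right contains C6, O5 and the carbonyl oxygen, so C6 has to part from S9 and O5 has to part from C3. Two ring bonds are therefore lost: C3-O5 breaks and S9-C6 breaks. O5 stays on C6, and C6-O5 rises to a double bond. The other product keeps C3, N4 and S9 as an open chain, with the furan ring still on C3. C3-N4 is drawn there as a triple bond, with a formal plus charge on N4 and a formal minus charge on S9: this product is a nitrile sulfide. One neutral ring gives two molecules, and no bond forms between atoms that were apart. How high, then, is the saddle point between the reactant and these two products?

No structure was relaxed in a solvent: each number there rests on single points at the gas-phase geometries and is set against the gas phase; energies are electronic, at B3LYP-D3(BJ)/def2-SVP, the barrier counted from the minimum at the reactant end of the path; 0.5 kcal/mol or less counts as about the same. The calculation gives the loss of carbon dioxide a barrier of 35.4 kcal/mol in the gas phase. For acetonitrile, the conductor-like model lowers the barrier by 0.1 kcal/mol; SMD lowers it by 0.4 kcal/mol: both count as about the same as in the gas phase. For toluene, the conductor-like model leaves the barrier unchanged to the tenth of a kcal/mol; SMD lowers it by 0.5 kcal/mol: both count as about the same as in the gas phase. Between the two solvents in the conductor-like model the barrier differs by 0.1 kcal/mol, which counts as about the same. The charges are IAO charges. The labelled atoms are the ring atoms as drawn, C3, N4, O5, C6 and S9: at them C3-O5 and S9-C6 break, C6-O5 rises to a double bond, and C3-N4 is drawn as a triple bond in the product. Signs aside, the labelled atoms bear 0.21 e less charge at the transition state than at the reactant end of the path. Of every 100 steps computed alike whose labelled atoms bear over 0.10 e less charge, signs aside, at the transition state, acetonitrile in the conductor-like model lowers the barrier in 31, leaves it about the same in 35 and raises it in 34: this step is one of the 35 with about the same barrier; in SMD acetonitrile leaves this step's barrier about the same. B3LYP-D3(BJ)/def2-SVP puts this step's gas-phase barrier too low: on the same geometries ωB97M-V/def2-TZVP gives 43.9 kcal/mol.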